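Take the step as drawn, `C1CC1[NH2+:3][BH3-:4].C/[N:2]=[CH:6]/CCC#N>>C1CC1[NH:3][BH2:4].C[NH:2][CH2:6]CCC#N`: H3-N2 and H4-C6 have to form, while H3-N3 and B4-H4 have to break. As drawn, from left to right, this step is a transfer of two hydrogens from an amine borane to an imine. Before any energy enters, a sceptic asks what the structures alone can settle. H3 starts on N3, the formally positive nitrogen that carries the three-membered ring, and ends on N2, the nitrogen with the methyl group. H4 starts on B4, the formally negative boron, and ends on C6, the carbon that holds the chain with the cyano group. C6-N2 drops to a single bond.

That much is drawing, and it leaves three things open. How high is the saddle point of this step? What energy separates the two sides? And how far does each of those numbers depend on the level of theory?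

The saddle point and the minima on both sides were optimised at B3LYP-D3(BJ)/def2-SVP, and each other level here is a single point on those structures. Here the level is B3LYP-D3(BJ)/def2-SVP in the gas phase, energies are told in electronic energy and a barrier is measured from the separated molecules, save where something else is named.

What has to be known to begin with is the height at the level that found the structures. The calculation gives a 7.4 kcal/mol barrier in electronic energy above the separated molecules at B3LYP-D3(BJ)/def2-SVP in the gas phase. For the two sides of the step, it has a reaction energy of -27.1 kcal/mol in electronic energy between the separate, relaxed molecules of the two sides at B3LYP-D3(BJ)/def2-SVP in the gas phase.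

Do these two numbers belong to the saddle point and the minima, or to this level? That can only be asked one level at a time, each time with the same three questions: what is the barrier, what is the reaction energy, and how far does the barrier stand from the reference?

Two of the single points share a functional and differ in basis set. The one that keeps the basis set of the geometry comes first, and it brings a 9.3 kcal/mol barrier in electronic energy above the separated molecules at ωB97X-D/def2-SVP//B3LYP-D3(BJ)/def2-SVP in the gas phase. Between the two sides stands a reaction energy of -29.5 kcal/mol in electronic energy between the separate, relaxed molecules of the two sides at ωB97X-D/def2-SVP//B3LYP-D3(BJ)/def2-SVP in the gas phase. With B3LYP-D3(BJ)/def2-SVP as the reference, ωB97X-D/def2-SVP//B3LYP-D3(BJ)/def2-SVP gives a barrier, counted from the separated molecules, that is 1.9 kcal/mol higher, in electronic energy in the gas phase.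

What happens when the basis set alone is exchanged? The second of the pair brings a 12.9 kcal/mol barrier in electronic energy above the separated molecules at ωB97X-D/def2-TZVP//B3LYP-D3(BJ)/def2-SVP in the gas phase. Its figure for the two sides is a reaction energy of -28.1 kcal/mol in electronic energy between the separate, relaxed molecules of the two sides at ωB97X-D/def2-TZVP//B3LYP-D3(BJ)/def2-SVP in the gas phase. With B3LYP-D3(BJ)/def2-SVP as the reference, ωB97X-D/def2-TZVP//B3LYP-D3(BJ)/def2-SVP gives a barrier, counted from the separated molecules, that is 5.5 kcal/mol higher, in electronic energy in the gas phase.

One level remains, with a functional and a basis set of its own. On the same geometries it brings a 12.6 kcal/mol barrier in electronic energy above the separated molecules at M06-2X/6-311+G(d,p)//B3LYP-D3(BJ)/def2-SVP in the gas phase. For the two sides it has a reaction energy of -28.8 kcal/mol in electronic energy between the separate, relaxed molecules of the two sides at M06-2X/6-311+G(d,p)//B3LYP-D3(BJ)/def2-SVP in the gas phase. With B3LYP-D3(BJ)/def2-SVP as the reference, M06-2X/6-311+G(d,p)//B3LYP-D3(BJ)/def2-SVP gives a barrier, counted from the separated molecules, that is 5.2 kcal/mol higher, in electronic energy in the gas phase.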